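The question is how high the barrier of the step `CC(C)C[C@H]1C[C@@H](C(=O)N2CCC[C@H]2C#N)[N:4](CCC[CH2:1][Br:3])C1>>CC(C)C[C@H]1C[C@@H](C(=O)N2CCC[C@H]2C#N)[N+:4]2(CCC[CH2:1]2)C1.[Br-:3]` stands and how long the two changing bonds are at its transition state. The forecaster could see the structures, the bonds that change, the level and the medium, and it could see no number of the calculation. What happens here is a displacement of bromide by an amine of the same chain, which closes a ring. The reactant holds a five-membered ring with one nitrogen in it, and that nitrogen carries a chain of four carbons with a bromine at its far end. This nitrogen is N4, the carbon that bears the bromine is C1, and the bromine is Br3. N4-C1 forms and C1-Br3 breaks, so the product bears a positive charge on N4, beside a bromide ion. An amide group stands on the ring carbon next to N4.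

The forecaster reasoned that a neutral molecule forming an ion pair would have only its own atoms to stabilise the developing charges. It expected this to make the transition state late and to push the barrier up. It expected three things to pull the barrier down: a fairly nucleophilic N4, a tether that should hold N4 near C1, and bromide as a good leaving group. It reasoned that the amide carbonyl would draw electron density from N4, and that the closing ring could not reach a perfectly linear arrangement of nitrogen, carbon and bromine. The forecaster judged that the balance of these effects would set the barrier. It expected C1-Br3 to be stretched at the late transition state, and it expected N4-C1 to be fairly well formed. It reasoned that the substituted nitrogen and the ring constraint would keep N4-C1 slightly long.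

Behind the energies and geometries stands a neural network potential named OrbMol v2. Counting starts at the path's first minimum, in gas-phase free energy (1 atm, 298 K, Grimme's treatment of low modes), save where noted. The height of the climb comes next. The computation shows a barrier of 23.2 kcal/mol. The blind forecast of 24.0 kcal/mol for the barrier turned out 0.8 kcal/mol too high. The step as a whole comes out with a -2.6 kcal/mol reaction energy between the minima at either end, with the products still together as an ion pair. The path was traced from one starting conformer.

Now the two bonds. GFN2-xTB gave the bond orders, of Wiberg's kind. The calculation puts an N4-C1 bond order of 0.29 at the saddle point beside a C1-Br3 bond order of 0.59. By these bond orders the saddle lies earlier than the forecaster expected, with N4-C1 less well formed. C1-Br3 is the bond that breaks. The optimised structures give a C1-Br3 separation of 1.96 Å at the reactant end of the path and C1-Br3 measuring 2.45 Å at the saddle point. The guess of 2.52 Å for C1-Br3 lay 0.07 Å too long. N4-C1 is the bond that forms. The computed geometries show N4-C1 of length 1.50 Å at the end of the path and N4-C1 measuring 2.08 Å at the saddle. The guess of 2.05 Å for N4-C1 was 0.03 Å too short. The potential imitates ωB97M-V with def2-TZVPD.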